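`CC(C)[N+:4]([B-:2](F)(F)[CH2:1][CH:9]=[CH2:7])=[CH2:3]>>CC(C)[N:4]([B:2](F)F)[CH2:3][CH2:7][CH:9]=[CH2:1]`

`COC(=O)C[N+:4]([B-:2](F)(F)[CH2:1][CH:9]=[CH2:7])=[CH2:3]>>COC(=O)C[N:4]([B:2](F)F)[CH2:3][CH2:7][CH:9]=[CH2:1]`

The two reactions shown share their class: either one, taken from left to right as drawn, is a transfer of the allyl group from boron to the imine carbon within the adduct of an allylborane with an imine, over a ring of six, giving an aminoborane.

Both reactions share one core: boron B2 with its two fluorines, nitrogen N4 bonded to it, and the four carbons C3, C1, C9 and C7. On the left-hand side of the isopropyl member and of the (methoxycarbonyl)methyl member stands a single molecule. There, B2 carries an allyl group through C1, with the double bond between C9 and C7, and N4 is joined to the methylene end C3 by a double bond. N4 bears a formal plus charge and B2 a formal minus charge. The right-hand side is also a single molecule, now with no formal charges, and its carbon chain runs from N4 through C3, C7 and C9 to the methylene end C1. C7-C3 is the new bond, and C1-B2 is lost. C9-C1 rises to a double bond, C7-C9 drops to a single bond, and N4-C3 drops to a single bond. The one group that is changed stands directly on N4, an atom whose bonds change, on both sides of each reaction. It is an isopropyl group in the isopropyl member and a (methoxycarbonyl)methyl group in the (methoxycarbonyl)methyl member. In the second of these, a methylene carbon is bonded to N4, and the ester group is bonded to that methylene.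

Only the kind of energy changes; level and medium stay B3LYP-D3(BJ)/def2-SVP and the gas phase; for both members the reaction energy is taken between the reactant and the product, each at its lowest located minimum, right-hand side less left-hand side; the structures of reactants and products were optimised once, at B3LYP-D3(BJ)/def2-SVP, and their harmonic frequencies come from that level too; two reaction energies within 1.0 kcal/mol of each other are too close to call; otherwise the more negative one is named as the lower; in the free energies the temperature is 298.15 K and each molecule is an ideal gas at 1 atm.

For the reaction energy in electronic energy the calculation returns -25.1 kcal/mol for the isopropyl member and -26.1 kcal/mol for the (methoxycarbonyl)methyl member: a difference of 1.0 kcal/mol, too close to call.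

In free energy, -22.9 kcal/mol is computed as the reaction energy of the isopropyl member, -24.7 kcal/mol as that of the (methoxycarbonyl)methyl member; the two differ by 1.8 kcal/mol, with the (methoxycarbonyl)methyl member the lower.

Run the (methoxycarbonyl)methyl member's reaction forwards and the isopropyl member's backwards, on paper: the energy of that exchange is the (methoxycarbonyl)methyl member's reaction energy less the isopropyl member's.

As the kind of energy changes, the isopropyl member's reaction energy shifts by +2.2 kcal/mol, the (methoxycarbonyl)methyl member's by +1.4 kcal/mol: the difference goes from -1.0 kcal/mol to -1.8 kcal/mol, a change of 0.8 kcal/mol.

For 182 counted pairs from 134 reactions of the class, by size, reaction energies shift by 1.7 kcal/mol in the median and differences change by 0.5 kcal/mol; eight in ten differences change by no more than 0.9 kcal/mol; a lower member is named in electronic energy in 102 pairs; in free energy that member stays lower in 87, gives way in none, and the call is too close in 15; this pair is one of the pairs counted for the class.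

Given a further pair from this class, the difference in free energy can be put equal to the one in electronic energy, a rule that is off by 0.9 kcal/mol or less eight times out of ten; of the 102 ranked pairs the ranking survives in 87; single reaction energies are shifted at least twice as much, 1.7 kcal/mol against 0.5 kcal/mol in the median; what is measured is the change of the kind of energy, not the error of the harmonic treatment.

The rule, applied to this pair, misses by 0.8 kcal/mol, within the 0.9 kcal/mol allowed; in electronic energy no lower member can be named, while in free energy the (methoxycarbonyl)methyl member lies lower.

How often such an estimate holds was counted on some computed cases of the class; for further cases it may hold less often.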